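Bonds to make and break in `COC(=O)[C:2]#[N+:6][S-:3].c1coc([C:5]2=[CH:8]CCC2)c1>>COC(=O)[C:2]1=[N:6][S:3][C@:5]2(c3ccco3)CCC[C@H:8]12`: C2-C8 and S3-C5 form, and no bond breaks outright; C2-N6 drops to a double bond and C8-C5 drops to a single bond. The step drawn here, read from left to right, is a 1,3-dipolar cycloaddition of a nitrile sulfide to an alkene.

The nitrile sulfide is a chain of three atoms, C2, N6 and S3, with a triple bond between C2 and N6, a formal plus charge on N6 and a formal minus charge on S3. C2 carries one substituent, a methyl ester group, joined through its carbonyl carbon. S3 is bonded to N6 alone, and it is the other end of the chain.

The alkene is a cyclopentene: a five-membered carbon ring with its double bond between C5 and C8 and three methylene groups completing the ring. C5 carries a furan ring, attached through the furan carbon next to the ring oxygen, and has no hydrogen. C8 carries one hydrogen and no other substituent.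

Each end of the chain pairs with one alkene carbon: C2 with C8, and S3 with C5. As drawn, the sulfur goes to the carbon with the furan ring, and the carbon with the ester group goes to the carbon with the hydrogen.

New in the product is a five-membered ring of C2, N6, S3, C5 and C8, fused to the carbocycle through the shared C8-C5 bond, and the formal charges are gone. C5 now bears S3 and the furan ring; C8 bears C2 and its hydrogen; both are drawn as stereocentres.

Both barriers are electronic energies in the gas phase, counted from the complex of the two partners, on geometries from B3LYP-D3(BJ)/def2-SVP. The two molecules first bind to a complex that lies 1.1 kcal/mol below them at B3LYP/def2-SVP; from the separated molecules the saddle point stands at 10.0 kcal/mol: the barriers here count from the complex, where the climb starts. The depth of the complex is no sharp number here: in a double-zeta basis close partners borrow each other's basis functions, and that lowers both the complex and the transition state by a few kcal/mol against the separated molecules. The barrier of this step: 11.1 kcal/mol at B3LYP/def2-SVP; 10.7 kcal/mol at B3LYP-D3(BJ)/def2-SVP; the move, -0.4 kcal/mol. In its class, 667 steps computed alike, the same change comes to -2.7 kcal/mol in the median and to between -3.8 kcal/mol and -1.2 kcal/mol in eight of ten: this step lies over the upper end of that span. A next step of this class computed alike: its barrier at B3LYP/def2-SVP plus the class's median, give or take 1.5 kcal/mol, is what to expect at B3LYP-D3(BJ)/def2-SVP: it held in eight of ten or more of these steps. For this step the sum did not come within the allowance: 8.4 kcal/mol, 2.3 kcal/mol from its barrier at B3LYP-D3(BJ)/def2-SVP; taken as it is, the barrier at B3LYP/def2-SVP misses that at B3LYP-D3(BJ)/def2-SVP by 0.4 kcal/mol; this step is one of the 667 steps counted.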